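`[BH3-:1][NH3+:5].N#CC/[N:4]=[CH:2]/c1ccccc1`

To the forecaster, the two structures suggested a ring of six atoms, B1, H1, C2, N4, H5 and N5, around which two hydrogens would pass from one molecule to the other in a coupled movement. The forecaster reasoned that the two transfers could be coupled in this way and yet differ in how far each had gone at the top of the barrier.

What do the drawn structures say by themselves? Here partner A is `[BH3-:1][NH3+:5]`, which bears B1, H5, N5 and H1, and partner B is `N#CC/[N:4]=[CH:2]/c1ccccc1`, which bears C2 and N4. In partner A the boron bears a formal negative charge and the nitrogen a formal positive one. In partner B the nitrogen N4 is doubly bonded to C2, which bears the phenyl ring, and N4 also bears the cyanomethyl group. H1-C2 forms and B1-H1 breaks. H5-N4 forms and H5-N5 breaks. The products are `BN` and `N#CCNCc1ccccc1`.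

Which transfer would be the easier one? The forecaster thought that the hydrogen on boron should move readily, because its bond to boron was thought to be weak and polarised toward hydrogen. It reasoned that the carbon next to the phenyl ring should accept that hydrogen well. The forecaster expected the other hydrogen to be slower to go, because the cyanomethyl group should make N4 less basic. It reasoned that the bond from that hydrogen to N5 should be strong until boron had begun to let go of its own hydrogen. From this the forecaster expected the new bond to carbon to be the shorter of the two forming bonds at the transition state, and the new bond to N4 the longer one.

How high should the climb be? The forecaster argued that a cyclic arrangement should avoid a separation of charge, and that the phenyl and cyano groups should roughly cancel in their effect on the barrier. It reasoned that the ordering of the ring would cost something in free energy above the complex. The forecaster judged that the transition state should be central, since it pictured the heavy atoms midway between the two sides.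

Now to the optimised saddle point, and to the bond at carbon. The calculation finds H1-C2 measuring 1.40 Å at the transition state. On this distance, the forecast of 1.45 Å for H1-C2 was 0.05 Å too long, which counts as a hit.

The bond at the imine nitrogen comes next. The same structure has H5-N4 measuring 1.42 Å. The forecast of 1.55 Å for H5-N4 was 0.13 Å too long, which counts as a hit.

What of the two bonds that are given up? They start as H5-N5 measuring 1.03 Å at the reactant end of the path and B1-H1 measuring 1.23 Å. At the saddle point the structure shows H5-N5 measuring 1.19 Å at the transition state and B1-H1 measuring 1.39 Å. The motion across the top belongs to a single imaginary frequency of 1039i cm-1.

How high is the saddle point? A convention is needed for that: unless something else is named, an energy here is a free energy (low modes after Grimme, 1 M) at ωB97M-V/def2-TZVP on geometries from B3LYP-D3(BJ)/def2-SVP in the gas phase, and a barrier is counted from the complex of the two partners. The climb comes out as a barrier of 21.6 kcal/mol in free energy (low modes after Grimme, 1 M) above the complex of the two partners at ωB97M-V/def2-TZVP//B3LYP-D3(BJ)/def2-SVP in the gas phase. As to this height, the blind forecast of 23.0 kcal/mol for the barrier in free energy (low modes after Grimme, 1 M) above the complex of the two partners at ωB97M-V/def2-TZVP//B3LYP-D3(BJ)/def2-SVP in the gas phase was 1.4 kcal/mol too high, which counts as a hit.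

Where on the way from reactants to products does the saddle point stand? A word on terms: by bond order is meant the Wiberg bond order in the IAO basis, by charge the IAO charge, at B3LYP-D3(BJ)/def2-SVP. For the bonds to H5, H5-N4 stands at 36% of its change in bond order at the transition state, and H5-N5 stands at 36% of its change in bond order. For the bonds to H1, H1-C2 stands at 46% of its change in bond order, and B1-H1 stands at 49% of its change in bond order. Over the whole set, the four forming and breaking bonds have made 42% of their change in bond order on average. Regarding the position of the saddle point, the blind forecast that the transition state would be central holds: this is a central transition state.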